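You asked: when one azide adds to four alkynes that differ in a single group, which group gives the lowest barrier, and what else changes from one alkyne to the next?

Let us begin with what the drawings show. Take the azide, `C[Si](C)(C)[N:6]=[N+:8]=[N-:5]`, which is the same in all four members. N6 carries the trimethylsilyl group, N8 is the central nitrogen with the formal positive charge, and N5 is the terminal nitrogen with the formal negative charge and no substituent. Now take one alkyne, the methylthio one, `[CH:1]#[C:3]SC`. C1 is the terminal carbon and carries a hydrogen. C3 is the inner carbon, and it carries the group that varies. Both ends of the reacting system therefore have something to look at: a silyl group stands directly on a reacting nitrogen, and the varied group stands directly on a reacting carbon.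

All four reactions have one outline, here for the methylthio member: `C[Si](C)(C)[N:6]=[N+:8]=[N-:5].CS[C:3]#[CH:1]>>CS[c:3]1[n:5][n:8][n:6]([Si](C)(C)C)[cH:1]1`. Two bonds form, N6-C1 and N5-C3. At the transition state the reacting atoms form a ring of five atoms. Walk around it and you pass N6, N8, N5, C3, C1 and come back to N6. The drawn product, `CS[c:3]1[cH:1][n:6]([Si](C)(C)C)[n:8][n:5]1`, keeps the silyl group on N6 and the methylthio group on C3.

The members differ in what stands on C3: the methylthio group in `[CH:1]#[C:3]SC`, chlorine in `[CH:1]#[C:3]Cl`, the ethyl group in `[CH:1]#[C:3]CC` and bromine in `[CH:1]#[C:3]Br`. Sort them by the atom bound to C3 and you get three sets. The chloro and bromo members have a halogen there, with nothing behind it. The methylthio member has a sulfur that carries a methyl group. The ethyl member has a carbon, the methylene end of the ethyl group.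

What would one expect from the structures alone? A forecaster who saw no numbers made a full ranking, and its reasoning is worth following. From the structures one would expect two things to matter: how low the alkyne's empty orbital lies and how easily the alkyne bends. The forecaster reasoned that a halogen on the triple bond would lower that empty orbital by its inductive pull and would soften the bending of the carbon framework. The forecaster expected that both halogen members would react faster than the ethyl member. The forecaster judged that bromine would be the more polarizable halogen with a weaker and more easily distorted bond to C3, and that the bromo member would lie below the chloro member. The forecaster reasoned that sulfur could accept some electron density into low-lying orbitals, and that its lone pairs would push density back into the triple bond. The forecaster expected that these two effects would partly cancel, and that the methylthio member would land between the halogens and the ethyl member. The forecaster thought that the ethyl group would be a weak donor with no help to offer on distortion, and that the ethyl member would have the highest barrier.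

Now to the calculation. There are three things to look at for each member: the barrier, the reaction energy, and the state of the forming bonds at the saddle point. One convention comes ahead of them all: what follows is electronic energy at ωB97M-V/def2-TZVP on geometries from B3LYP-D3(BJ)/def2-SVP in the gas phase wherever nothing else is named, with each barrier counted from the separated molecules.

The blind forecast that the barriers would rise in the order the bromo member, the chloro member, the methylthio member and the ethyl member does not hold: in rising order of the barrier in electronic energy above the separated molecules at ωB97M-V/def2-TZVP//B3LYP-D3(BJ)/def2-SVP in the gas phase: the methylthio member, 20.6 kcal/mol; the bromo member, 22.4 kcal/mol, and the ethyl member, 22.6 kcal/mol, and the chloro member, 23.0 kcal/mol, about the same.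

The calculation leaves a range of 2.4 kcal/mol between the lowest and the highest value of the barrier in electronic energy above the separated molecules at ωB97M-V/def2-TZVP//B3LYP-D3(BJ)/def2-SVP in the gas phase in the series.

Now the other end of the reaction: how does the reaction energy run from member to member?

In rising order of the reaction energy in electronic energy between the separate, relaxed molecules of the two sides at ωB97M-V/def2-TZVP//B3LYP-D3(BJ)/def2-SVP in the gas phase: the chloro member, -72.3 kcal/mol, and the bromo member, -71.7 kcal/mol, about the same; the ethyl member, -66.9 kcal/mol, and the methylthio member, -66.9 kcal/mol, about the same.

Next comes the geometry at the saddle point. The distance to watch is N5-C3, the contact between the azide and the carbon that carries the varied group. The calculation finds an N5-C3 distance of 2.25 Å at the transition state of the methylthio member and an N5-C3 distance of 2.21 Å at the transition state of the chloro member. Completing the four, the optimised structures have an N5-C3 distance of 2.16 Å at the transition state of the ethyl member and an N5-C3 distance of 2.22 Å at the transition state of the bromo member.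

Bond orders give a second measure of progress, and the bond orders are of Wiberg's kind, in the IAO basis, at B3LYP-D3(BJ)/def2-SVP. The transition state is early in all four members. For the forming bonds as a pair, the two forming bonds have made 24% of their change in bond order on average at the transition state of the methylthio member, and the two forming bonds have made 23% of their change in bond order on average at the transition state of the chloro member. Next in line, the two forming bonds have made 24% of their change in bond order on average at the transition state of the ethyl member, and the two forming bonds have made 23% of their change in bond order on average at the transition state of the bromo member.

What about each bond on its own, and how evenly do the two change? Bond by bond, N6-C1 stands at 27% of its change in bond order at the transition state of the methylthio member, and N5-C3 stands at 21% of its change in bond order. For that saddle point the calculation assigns a synchronicity of 0.89 at the transition state of the methylthio member. At the transition state of the chloro member, N6-C1 and N5-C3 are about equally far along, with a synchronicity of 0.94 at the transition state of the chloro member. N6-C1 and N5-C3 are about equally far along at the transition state of the ethyl member, with a synchronicity of 0.98 at the transition state of the ethyl member. N6-C1 and N5-C3 are about equally far along at the transition state of the bromo member, with a synchronicity of 0.94 at the transition state of the bromo member.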